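At the reactant end of the path, before any bond has started to change, a substituted pyrone and propyne stand side by side, and the whole change as drawn is `O=c1o[cH:4][c:9](-c2ccccc2)[cH:3][cH:6]1.C[C:5]#[CH:7]>>C[C:5]1=[CH:7][C@H:6]2C(=O)O[C@@H:4]1[C:9](c1ccccc1)=[CH:3]2`.

As drawn, from left to right, this step is a Diels-Alder reaction of a 2-pyrone with an alkyne.

What is the pyrone, atom by atom? It is a six-membered ring of five carbons and one oxygen, and one of the ring carbons is a carbonyl carbon. Going round from that carbonyl carbon through the ring oxygen, one meets C4, C9, C3 and C6, and C6 closes the ring back to the carbonyl carbon. C4, C3 and C6 each carry one hydrogen, and C9 carries the phenyl group.

What is the other molecule? Propyne is a chain of three carbons with a triple bond between C5 and C7. C5 bears the methyl group, and C7 bears a hydrogen.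

Which new bonds appear? Two bonds form, and no bond breaks as drawn. C6-C7 forms, joining the hydrogen-bearing end of the alkyne to the pyrone carbon beside the carbonyl carbon. C4-C5 forms, joining the methyl-bearing end of the alkyne to the pyrone carbon beside the ring oxygen.

Which of the existing bonds change? In the pyrone, C6-C3 drops to a single bond and C9-C4 drops to a single bond, while C3-C9 rises to a double bond. C7-C5, a triple bond in propyne, is a double bond in the product.

What stands on and beside the four carbons that gain a new bond? C4 holds a hydrogen and the ring oxygen, and its neighbour C9 holds the phenyl group. C6 holds a hydrogen and the carbonyl carbon, and its neighbour C3 holds a hydrogen. C5 holds the methyl group, and C7 holds a hydrogen.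

What does the product look like? It is a bridged bicycle with C4 and C6 as its bridgeheads. Three bridges of two atoms each link them: C5 and C7, joined by a double bond; C9 and C3, joined by a double bond; and the ring oxygen with the carbonyl carbon, which remain an ester group.

How far a bond has come means the share that it has made of its change in Wiberg bond order between the path's two ends; energies are electronic, at B3LYP-D3(BJ)/def2-SVP, in the gas phase, counted from the complex of the two partners. The barrier comes to 24.8 kcal/mol, the reaction energy to -32.4 kcal/mol. The saddle point has C6-C7 at 2.26 Å (bond order 0.32) and C4-C5 at 2.19 Å (bond order 0.34). 34%: so far, on the mean, the two forming bonds have come at the saddle point; over 157 steps of the class, computed alike, the median is 33%, and the middle eight tenths run from 31% to 35%: this step lies at the upper edge of that span, within a point of its end. Up to a reaction energy of -31.9 kcal/mol, their median, these steps make up the more downhill half, with saddle points at a median of 32%; the other half at 34%: in this class the bonds have come less far at the saddle points of the more downhill steps; this step is of the more downhill half. Three classes computed alike, in the order of their median reaction energies, each with that median and with the median of how far the bonds have come at its saddle points: a retro-Diels-Alder loss of dinitrogen from the bicyclic adduct of an azine and an alkene, 214 steps: -35.3 kcal/mol, 39%; this step's class, 157 steps: -31.9 kcal/mol, 33%; a retro-Diels-Alder loss of an alkyne from a 7-oxanorbornadiene to a furan, 198 steps: +11.1 kcal/mol, 60%. A next step of this step's class has 2 points to allow for around the class's median: eight of ten or more of its steps keep within that; less far the more downhill that next step is.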